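How high is the barrier of this step, and how close did a forecast made from the structures alone come to it?

Begin with what the forecaster could see, and what it could not. It had the reaction as drawn, `c1ccc(O[C:4](=[CH2:8])[CH2:7][O:6][C:2]#[N:5])cc1>>c1ccc(O[C:4]([CH2:8][N:5]=[C:2]=[O:6])=[CH2:7])cc1`, along with the bonds that change, the level and the medium. It saw no number of the calculation.

As drawn, from left to right, this step is a [3,3]-sigmatropic rearrangement of an allylic cyanate or thiocyanate to an isocyanate or isothiocyanate.

Read the drawing from the left. A phenoxy group sits on C4, C4 is doubly bonded to the methylene end C8, and C7 joins C4 to O6. O6 is bonded to C2, and C2 is triply bonded to N5. On the right, N5 is bonded to C8, C2 stands between N5 and O6 in the isocyanate group, and the double bond joins C4 to C7. So N5-C8 forms and O6-C7 breaks. C4-C8 drops to a single bond, while C7-C4 rises to a double bond. C2-O6 rises to a double bond as well, and the triple bond N5-C2 becomes a double bond. The six reacting atoms C8, C4, C7, O6, C2 and N5 form the ring of the transition state.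

From these structures the forecaster reasoned that the step would release a great deal of energy. It argued that a carbon-oxygen single bond and a carbon-nitrogen triple bond would be traded for a carbon-nitrogen single bond and a very strong carbon-oxygen double bond. It concluded that a product so far below the reactant should mean an early transition state. At that transition state O6-C7 should be only partly stretched. N5-C8 should still be long, since the forecaster expected the cyanate nitrogen to approach through a bent geometry. The forecaster reasoned that the phenoxy oxygen on C4 would stabilize partial positive character on the allyl piece as O6-C7 stretched, which is probably mistaken, since an allyl cation carries its charge on the end carbons and this oxygen sits on the middle one. It expected this supposed stabilization to lower the barrier somewhat. It expected the step to run near room temperature, and it based its figure for the barrier on that.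

Now to the calculation. What follows is free energy (harmonic, 1 M) at ωB97M-V/def2-TZVP on geometries from B3LYP-D3(BJ)/def2-SVP in the gas phase wherever nothing else is named, with each barrier counted from the reactant at its lowest located minimum.

The height of the step comes out as a 22.7 kcal/mol barrier in free energy (harmonic, 1 M) above the reactant at its lowest located minimum at ωB97M-V/def2-TZVP//B3LYP-D3(BJ)/def2-SVP in the gas phase. The blind forecast of 22.0 kcal/mol for the barrier in free energy (harmonic, 1 M) above the reactant at its lowest located minimum at ωB97M-V/def2-TZVP//B3LYP-D3(BJ)/def2-SVP in the gas phase was 0.7 kcal/mol too low, which counts as a hit. Across the whole step the calculation gives a reaction energy of -27.9 kcal/mol in free energy (harmonic, 1 M) between the separate, relaxed molecules of the two sides at ωB97M-V/def2-TZVP//B3LYP-D3(BJ)/def2-SVP in the gas phase.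

Next comes the geometry, beginning with the bond that breaks. The optimised structures have O6-C7 measuring 1.46 Å at the reactant end of the path and O6-C7 measuring 2.06 Å at the transition state. The forecast of 2.05 Å for O6-C7 was 0.01 Å too short, which counts as a hit.

Then take the bond that forms. The computed path holds N5-C8 measuring 1.44 Å at the product end of the path and N5-C8 measuring 2.42 Å at the transition state. The forecast of 2.35 Å for N5-C8 was 0.07 Å too short, which counts as a hit.

Lengths are one measure of a bond, and bond orders are another. Bond orders are Wiberg bond orders in the IAO basis and charges are IAO charges, at B3LYP-D3(BJ)/def2-SVP.

The two bonds that form and break stand at a bond order of 0.33 for O6-C7 at the transition state and a bond order of 0.19 for N5-C8. In the group that becomes the isocyanate, the computed structure has a bond order of 1.54 for C2-O6 and a bond order of 2.36 for N5-C2. Along the carbon chain it has a bond order of 1.35 for C7-C4 and a bond order of 1.49 for C4-C8.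

How far has each bond come? O6-C7 has covered 62% of the way to its product bond order, and N5-C8 has covered 20% of the way to its product bond order. Along the path the bonds change in one stage, and along the path N5-C8 lags behind O6-C7. The step has a synchronicity of 0.48 at the transition state. The two forming and breaking bonds have made 41% of their change in bond order on average at the transition state.

As to the look of the transition state, the blind forecast that the transition state would be early does not hold: the saddle point is central.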